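The reactant `CC(=O)[C:2](=[O:5])[C@@H:4](C)[Si:6](C)(C)C` carries its reacting atoms in a short open chain. C4 bears a hydrogen, a methyl group and a trimethylsilyl group, and it is joined to C2. The silicon atom of that group is Si6, which carries three methyl groups besides its bond to C4. C2 is a carbonyl carbon: it holds O5 by a double bond, and on its other side it bears an acetyl group. The molecule is therefore a diketone with its two carbonyl groups on adjacent carbons, and the silyl group stands on the carbon next to one of them. C4 has four different substituents and is a stereocentre as drawn.

The product `CC(=O)/[C:2]([O:5][Si:6](C)(C)C)=[CH:4]/C` contains the same atoms, connected differently. Si6 now sits on O5, and C4 and C2 are joined by a double bond. C4 keeps its hydrogen and its methyl group, and as an alkene carbon it is no longer a stereocentre. C2 keeps the acetyl group and now carries O5 as a silyl ether oxygen. The molecule is a silyl enol ether that still holds one ketone, the acetyl group. The step drawn here, read from left to right, is a 1,3-shift of a silyl group from carbon to oxygen.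

The two structures give the account of the step. Si6-O5 forms, and Si6-C4 breaks. C4-C2 rises to a double bond, and C2-O5 drops to a single bond. One bond thus forms and one breaks, while two others change their order. Si6 is the one atom that changes its partner: it leaves C4 and ends on O5, and these two atoms are linked through C2. The three methyl groups on Si6 travel with it. The hydrogen and the methyl group on C4 stay where they are drawn, as does the acetyl group on C2. The reactant has two carbonyl groups. The product has one carbonyl group, one carbon-carbon double bond and one silicon-oxygen bond.

How far a bond has come means the share that it has made of its change in Wiberg bond order between the path's two ends; energies are electronic, at B3LYP-D3(BJ)/def2-SVP, in the gas phase, counted from the minimum at the reactant end of the path. The step has a barrier of 43.4 kcal/mol and a reaction energy of -16.7 kcal/mol. At the saddle point Si6-O5 measures 2.05 Å (bond order 0.34) and Si6-C4 measures 2.32 Å (bond order 0.34). On the mean the two forming and breaking bonds have come 51% of their way at the saddle point; the 56 steps of its class computed alike show a median of 54%, eight of ten between 52% and 55%: this step lies at the lower edge of that span, within a point of its end. Of these steps the half with a reaction energy of -7.7 kcal/mol or under has its saddle points at a median of 54%, the other half at 54%: within a point of each other: in this class the two halves do not part; this step is of the more downhill half. Three classes, computed alike and ordered by their median reaction energies, each with that median and, behind it, the median of how far the bonds have come at its saddle points: 151 steps of the kind a 1,3-dipolar cycloaddition of a nitrile imine to an alkyne: -107.7 kcal/mol, 15%; this step's own class, 56 steps: -7.7 kcal/mol, 54%; 294 steps of the kind a loss of carbon monoxide from a furan-2,3-dione to an alpha-oxoketene: +19.0 kcal/mol, 68%. On a next step of this step's class allow for 2 points to either side of the class's median: eight of ten or more of its steps lie within that.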